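`C[SiH:7](C)[CH2:4][CH:3]=[O:1]>>C[SiH:7](C)[O:1][CH:3]=[CH2:4]`

`COC(OC)[C:3](=[O:1])[CH2:4][SiH:7](C)C>>COC(OC)[C:3]([O:1][SiH:7](C)C)=[CH2:4]`

The pair shown is made of two reactions of a single class: each time, from left to right as drawn, a 1,3-shift of a silyl group from carbon to oxygen.

Both reactions have the same reacting chain on the left-hand side: Si7, carrying two methyl groups and a hydrogen, is bonded to the methylene carbon C4, C4 is bonded to the carbonyl carbon C3, and C3 is double-bonded to O1. That left-hand side is an aldehyde in the hydrogen member and a ketone in the dimethoxymethyl member. The right-hand side of each is a silyl enol ether, with Si7 on O1 and C4 as a terminal methylene carbon. The new bond on the right-hand side is Si7-O1, and the bond that is gone is Si7-C4. C4-C3 rises to a double bond, and C3-O1 drops to a single bond. The one group changed from member to member is the group on C3: a single hydrogen atom in the hydrogen member, and in the dimethoxymethyl member a carbon bearing two methoxy groups and a hydrogen. On both sides of each reaction, this group is bonded directly to C3, an atom whose bonds to C4 and O1 both change. It stands next to C4 and O1, the two atoms between which Si7 changes partner.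

Which member has the lower, that is the more negative, reaction energy is said only for differences above 1.0 kcal/mol; right-hand side less left-hand side, taken between the reactant and the product, each at its lowest located minimum: that is either member's reaction energy; structures are not part of the comparison: reactants and products are those optimised at B3LYP-D3(BJ)/def2-SVP for both levels; gas phase and electronic energy are common to the four reaction energies.

The reaction energies at B3LYP-D3(BJ)/def2-SVP are -9.5 kcal/mol (the hydrogen member) and -6.0 kcal/mol (the dimethoxymethyl member): the hydrogen member is lower in reaction energy by 3.5 kcal/mol.

At ωB97M-V/def2-TZVP the reaction energy of the hydrogen member is -11.5 kcal/mol and that of the dimethoxymethyl member -8.8 kcal/mol; the two differ by 2.7 kcal/mol, with the hydrogen member the lower.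

Subtracting the hydrogen member's reaction energy from the dimethoxymethyl member's gives the energy of a formal exchange: the dimethoxymethyl member's reaction forwards, the hydrogen member's backwards.

As the level changes, the hydrogen member's reaction energy shifts by -2.0 kcal/mol, the dimethoxymethyl member's by -2.8 kcal/mol; that takes the difference from +3.5 kcal/mol to +2.7 kcal/mol: a change of 0.8 kcal/mol.

For 196 counted pairs from 185 reactions of the class, the median sizes are 1.6 kcal/mol for the shift of a reaction energy and 0.6 kcal/mol for the change of a difference; in eight pairs out of ten the change stays at 1.2 kcal/mol or less; 145 pairs can be ranked at B3LYP-D3(BJ)/def2-SVP, and at ωB97M-V/def2-TZVP the ranking is unchanged in 129, reversed in none and lost, as too close, in 16; this pair was itself counted for the class.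

For a pair of the class that was not counted, take the difference as it stands at B3LYP-D3(BJ)/def2-SVP and use that value at ωB97M-V/def2-TZVP: eight pairs out of ten stay within 1.2 kcal/mol; the lower member stays the lower in 129 of 145 pairs that can be ranked; single reaction energies are shifted at least twice as much, 1.6 kcal/mol against 0.6 kcal/mol in the median; agreement between the two settings is counted; the accuracy of either level is a separate matter.

In this pair the difference changes by 0.8 kcal/mol, within the rule's 1.2 kcal/mol; the hydrogen member stays the lower member, at B3LYP-D3(BJ)/def2-SVP and at ωB97M-V/def2-TZVP.

How often such an estimate holds was counted on some computed cases of the class; for further cases it may hold less often.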